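I start with the drawing: `C/[CH:9]=[CH:5]/[CH:6]=[O:8].C/[CH:3]=[CH:4]/c1ccco1>>C[C@@H:9]1[CH:5]=[CH:6][O:8][C@H:4](c2ccco2)[C@H:3]1C`. C9 carries a methyl group and is double-bonded to C5. C6 is the aldehyde carbon, bonded to C5 and double-bonded to O8. C3 carries a methyl group, C4 carries the furan ring, and C3 and C4 share a double bond. Two bonds form: C9-C3 and O8-C4. C5-C6 rises to a double bond. C9-C5 drops to a single bond, C6-O8 drops to a single bond, and C3-C4 drops to a single bond. The new ring in the product has six atoms: C9, C5, C6, O8, C4 and C3.

The step drawn here, read from left to right, is a hetero-Diels-Alder reaction of a heterodiene with an alkene.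

At the saddle point the reacting atoms form a ring of six atoms, and the transition state is exo with respect to the methyl group on C3, with the furan ring endo. Endo and exo go by the alkene's methyl group here, and not by its aryl group. I take the saddle point and the minima on both sides as optimised at B3LYP-D3(BJ)/def2-SVP. Every other level here is a single point on those geometries. How high is the barrier? And how far does the number differ from level to level?

What follows is electronic energy at B3LYP-D3(BJ)/def2-SVP in the gas phase, with each barrier counted from the separated molecules, wherever nothing else is named. For this step the calculation finds a barrier of 19.1 kcal/mol at B3LYP-D3(BJ)/def2-SVP in the gas phase, in electronic energy, above the separated molecules. Beside it stands a reaction energy of -21.3 kcal/mol at B3LYP-D3(BJ)/def2-SVP in the gas phase, in electronic energy, between the separate, relaxed molecules of the two sides.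

I begin with the functional of the geometry's own level and change its basis set. This single point yields a barrier of 23.4 kcal/mol at B3LYP-D3(BJ)/def2-TZVP//B3LYP-D3(BJ)/def2-SVP in the gas phase, in electronic energy, above the separated molecules. With it comes a reaction energy of -14.3 kcal/mol at B3LYP-D3(BJ)/def2-TZVP//B3LYP-D3(BJ)/def2-SVP in the gas phase, in electronic energy, between the separate, relaxed molecules of the two sides. With B3LYP-D3(BJ)/def2-SVP as the reference, B3LYP-D3(BJ)/def2-TZVP//B3LYP-D3(BJ)/def2-SVP gives a barrier, counted from the separated molecules, that is 4.3 kcal/mol higher, in electronic energy in the gas phase.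

Next comes a barrier of 29.3 kcal/mol at B3LYP/6-31G(d)//B3LYP-D3(BJ)/def2-SVP in the gas phase, in electronic energy, above the separated molecules. I also read a reaction energy of -11.7 kcal/mol at B3LYP/6-31G(d)//B3LYP-D3(BJ)/def2-SVP in the gas phase, in electronic energy, between the separate, relaxed molecules of the two sides. With B3LYP-D3(BJ)/def2-SVP as the reference, B3LYP/6-31G(d)//B3LYP-D3(BJ)/def2-SVP gives a barrier, counted from the separated molecules, that is 10.2 kcal/mol higher, in electronic energy in the gas phase.

Now another functional. Here I get a barrier of 20.6 kcal/mol at PBE0-D3(BJ)/def2-TZVP//B3LYP-D3(BJ)/def2-SVP in the gas phase, in electronic energy, above the separated molecules. The two sides differ by a reaction energy of -24.7 kcal/mol at PBE0-D3(BJ)/def2-TZVP//B3LYP-D3(BJ)/def2-SVP in the gas phase, in electronic energy, between the separate, relaxed molecules of the two sides. With B3LYP-D3(BJ)/def2-SVP as the reference, PBE0-D3(BJ)/def2-TZVP//B3LYP-D3(BJ)/def2-SVP gives a barrier, counted from the separated molecules, that is 1.5 kcal/mol higher, in electronic energy in the gas phase.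

One functional remains, in two basis sets. The first yields a barrier of 23.0 kcal/mol at ωB97X-D/def2-SVP//B3LYP-D3(BJ)/def2-SVP in the gas phase, in electronic energy, above the separated molecules. Alongside stands a reaction energy of -28.5 kcal/mol at ωB97X-D/def2-SVP//B3LYP-D3(BJ)/def2-SVP in the gas phase, in electronic energy, between the separate, relaxed molecules of the two sides. With B3LYP-D3(BJ)/def2-SVP as the reference, ωB97X-D/def2-SVP//B3LYP-D3(BJ)/def2-SVP gives a barrier, counted from the separated molecules, that is 3.9 kcal/mol higher, in electronic energy in the gas phase.

The second yields a barrier of 24.9 kcal/mol at ωB97X-D/6-311+G(d,p)//B3LYP-D3(BJ)/def2-SVP in the gas phase, in electronic energy, above the separated molecules. I pair it with a reaction energy of -23.2 kcal/mol at ωB97X-D/6-311+G(d,p)//B3LYP-D3(BJ)/def2-SVP in the gas phase, in electronic energy, between the separate, relaxed molecules of the two sides. With B3LYP-D3(BJ)/def2-SVP as the reference, ωB97X-D/6-311+G(d,p)//B3LYP-D3(BJ)/def2-SVP gives a barrier, counted from the separated molecules, that is 5.8 kcal/mol higher, in electronic energy in the gas phase.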